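`CC(C)[CH:5]=[C:4]=O.CC(C)[CH:7]=[O:6]`

Each partner carries one isopropyl group, and in each it sits directly on a reacting carbon. On the ketene side that carbon is C5, the end of the chain; on the aldehyde side it is C7, the carbonyl carbon. Drawn out, with labels on the reacting atoms: `CC(C)[CH:5]=[C:4]=O.CC(C)[CH:7]=[O:6]>>CC(C)[C@@H:5]1[C:4](=O)[O:6][C@@H:7]1C(C)C`. As drawn, from left to right, this step is a [2+2] cycloaddition of a ketene with a carbonyl compound to a beta-lactone.

In the ketene, C5 holds one hydrogen and the isopropyl group and is double-bonded to C4. C4 holds no hydrogen and no carbon group: it has one double bond to C5 and one to an oxygen that carries no label. In the aldehyde, C7 holds one hydrogen and the isopropyl group and is double-bonded to O6. The atoms to watch are C5, C4, O6 and C7.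

Two bonds form. C5-C7 joins the two carbons that bear the isopropyl groups, and C4-O6 joins the central ketene carbon to the aldehyde oxygen. C5-C4 drops to a single bond, and C7-O6 drops to a single bond. The double bond from C4 to the unlabelled oxygen stands on both sides of the arrow.

New in the product is a four-membered ring of C5, C4, O6 and C7. C4 now bears the ring's exocyclic carbonyl oxygen, and C5 and C7 are each drawn as a defined stereocentre.

Barriers from the separated molecules, in electronic energy, in the gas phase, on geometries optimised at B3LYP-D3(BJ)/def2-SVP. At B3LYP-D3(BJ)/def2-SVP this step's barrier is 19.9 kcal/mol, at B3LYP-D3(BJ)/def2-TZVP 22.5 kcal/mol: a move by +2.6 kcal/mol. Among the 357 steps of its class computed alike the median move is +3.0 kcal/mol; between +2.2 kcal/mol and +4.1 kcal/mol lie eight of ten: this step lies inside that span. Add the class's median to a barrier at B3LYP-D3(BJ)/def2-SVP: in eight of ten or more of these steps the sum lay within 1.1 kcal/mol of the barrier at B3LYP-D3(BJ)/def2-TZVP; on a next step of the class allow for as much. This step's own sum, 22.9 kcal/mol, misses its barrier at B3LYP-D3(BJ)/def2-TZVP by 0.4 kcal/mol: within the allowance.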